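Which bonds have to break in `COC(=O)c1ccc(-[c:4]2[n:8][n:7][n:6](C)[n:2]2)o1>>COC(=O)c1ccc([C:4]#[N+:2][N-:6]C)o1.[N:8]#[N:7]`, and what stands on each side of the arrow?

C4-N8 and N6-N7 are the two bonds that break. As drawn, from left to right, this step is a loss of dinitrogen from a 2-substituted tetrazole to a nitrile imine.

Let us read the left side slowly. The single reactant holds two five-membered rings, joined by one bond. One of them is the tetrazole, and its ring runs C4, N8, N7, N6, N2, with N2 bonded back to C4. That makes four nitrogens and one carbon in the ring. N6 carries a methyl group, while N2, N7 and N8 carry no substituent. C4 carries the other ring, a furan, through one of the two furan carbons next to the ring oxygen. The furan carbon on the far side of that oxygen bears a methyl ester group. The reactant is drawn with no formal charges.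

The right side has two molecules. One is dinitrogen, made of N7 and N8, with N7-N8 drawn as a triple bond. The other is an open chain that starts at the furan ring. C4 now has two neighbours, the furan carbon and N2, and C4-N2 is drawn as a triple bond. N2 is bonded to N6, and N6 has the methyl group as its second neighbour. N2 bears a formal positive charge and N6 a formal negative charge, which leaves the molecule neutral overall. No bond joins two atoms that were apart in the reactant: each pair of atoms bonded on the product side was already bonded in the ring.

All energies are electronic energies in the gas phase; the geometries come from B3LYP-D3(BJ)/def2-SVP and stay the same at both levels; reaction energies are differences between the separate, relaxed molecules of the two sides. From B3LYP-D3(BJ)/def2-SVP to B3LYP-D3(BJ)/def2-TZVP this step's reaction energy goes from 24.6 kcal/mol to 17.5 kcal/mol; that is a shift of -7.1 kcal/mol. Over 274 counted steps of this class, shifts run from -7.6 kcal/mol to -6.4 kcal/mol in eight cases of ten, with a median of -7.1 kcal/mol; among those counted, this step lies inside that span. For a further step in this class, take 7.1 kcal/mol off its reaction energy at B3LYP-D3(BJ)/def2-SVP to estimate the one at B3LYP-D3(BJ)/def2-TZVP, give or take 0.7 kcal/mol (how far the span above reaches from its median); what the margin covers is the shift's spread among the counted steps, not the error of either level. On this step 24.6 kcal/mol less 7.1 kcal/mol gives 17.5 kcal/mol, which is the value computed at B3LYP-D3(BJ)/def2-TZVP to the tenth.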